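I start with what sits where. The reaction as drawn is `Clc1ccc[c:1]([N:2]=[N+:6]=[N-:3])[n:5]1>>Clc1ccc[c:1]2[n:2][n:6][n:3][n:5]12`. The reactant has a six-membered ring with one ring nitrogen, N5. C1 is the ring carbon next to N5, and C1 carries the azide group through N2. The chain runs N2, N6, N3. N6 has the formal positive charge. N3 is the free end of the chain and has the formal negative charge. The carbon on the other side of N5 carries the chlorine. That much is fixed.

Now the right-hand side. A second ring stands fused to the first. It has five members. Its atoms are C1, N2, N6, N3 and N5. The free end of the chain is now bonded to the ring nitrogen. So one bond forms, N5-N3, and nothing breaks as drawn.

As drawn, from left to right, this step is an azide-tetrazole ring closure.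

I need one convention for the bonds. Bond orders are Wiberg bond orders in the IAO basis. By that count, C1-N2 goes up and N6-N3 goes down. I have the atoms and the bonds, and I can write down what is open. How long is N5-N3 at points along the path? Where on the path does the transition state lie? How high is it? How many stages does the path have? How do the two ends compare in energy?

Energies come next, and they need a common ground. Unless something else is named, an energy here is an electronic energy at B3LYP-D3(BJ)/def2-SVP in the gas phase, and a barrier is counted from the minimum at the reactant end of the path.

I walk the path from the reactant end. The two atoms to watch are N5 and N3, the ring nitrogen and the free end of the chain. I take their distance at a point on the way up. 27% into the stretch of the path in which the bonds change, the electronic energy at B3LYP-D3(BJ)/def2-SVP in the gas phase stands at 20.6 kcal/mol above the minimum at the reactant end of the path; N5-N3 is 2.18 Å long (bond order 0.23).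

Next I move to the top of the path. Where does the transition state lie? The transition state comes at 52% of the stretch of the path in which the bonds change. Judged by how far the bond changes have come, the transition state is early. How many stages are there? The path runs in one stage. Now the height of that top. The climb comes out as a barrier of 22.9 kcal/mol in electronic energy above the minimum at the reactant end of the path at B3LYP-D3(BJ)/def2-SVP in the gas phase. Beside it stands a barrier of 21.9 kcal/mol in electronic energy above the minimum at the reactant end of the path at ωB97M-V/def2-TZVP//B3LYP-D3(BJ)/def2-SVP in the gas phase.

That gives me the top. I go on to the far edge of the stretch and look at the same pair of atoms again, the new bond between the ring nitrogen and the chain end. 100% into the stretch of the path in which the bonds change, the electronic energy at B3LYP-D3(BJ)/def2-SVP in the gas phase stands at 10.2 kcal/mol above the minimum at the reactant end of the path; N5-N3 is 1.42 Å long (bond order 1.11). At 100% of that stretch the path is not yet at its end: the energy there lies 3.4 kcal/mol above the minimum at the product end of the path. The calculation gives a 6.8 kcal/mol reaction energy in electronic energy between the minima at the two ends of the path at B3LYP-D3(BJ)/def2-SVP in the gas phase.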